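`CCO[C@@H:9](C)[C:4](=O)[CH:6]=[N+:7]=[N-:8]>>CCO[C@@H:9](C)[CH:6]=[C:4]=O.[N:7]#[N:8]`

`C[C@@H:9](C1OCCO1)[C:4](=O)[CH:6]=[N+:7]=[N-:8]>>C[C@@H:9](C1OCCO1)[CH:6]=[C:4]=O.[N:7]#[N:8]`

Each of the two reactions drawn here, read from left to right, is a Wolff rearrangement.

The ethoxy member and the 1,3-dioxolan-2-yl member share one reacting core: a carbonyl carbon, C4, joined on one side to C9 and on the other to the diazo carbon, C6. C6 carries one hydrogen and the chain N7-N8, with a formal positive charge on N7 and a formal negative charge on N8, and each reactant is an alpha-diazo ketone. C9 carries one hydrogen and a methyl group in both members. In the same step, C9-C6 forms, C9-C4 breaks and C6-N7 breaks, and C4-C6 rises to a double bond and N7-N8 to a triple bond. The products are dinitrogen, made up of N7 and N8, and a ketene, in which C6 is doubly bonded to C4 and singly bonded to C9. The one group that differs stands directly on C9, an atom that gains a bond and loses a bond. The ethoxy member has an ethoxy group there, bonded to C9 through its oxygen. The 1,3-dioxolan-2-yl member has a 1,3-dioxolan-2-yl group there, bonded to C9 through a ring carbon. This group is a five-membered ring of three carbons and two oxygens, attached through the carbon that lies between the two oxygens.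

Electronic energy and the level B3LYP-D3(BJ)/def2-SVP apply to every barrier here; two barriers that lie 1.0 kcal/mol or less apart count as too close to call; the geometries come from the gas phase for both media; a barrier means, for both members, the height above the reactant at its lowest located minimum. The ethoxy member's barrier stands at 44.9 kcal/mol and the 1,3-dioxolan-2-yl member's at 43.2 kcal/mol in the gas phase, a gap of 1.7 kcal/mol with the 1,3-dioxolan-2-yl member as the lower. In a conductor-like polarizable continuum model of acetonitrile the calculation gives 44.9 kcal/mol for the ethoxy member and 42.9 kcal/mol for the 1,3-dioxolan-2-yl member: the 1,3-dioxolan-2-yl member has the lower barrier, by 2.0 kcal/mol. Going from the gas phase to the conductor-like model of acetonitrile, the barrier of the ethoxy member moves by 0.0 kcal/mol, that of the 1,3-dioxolan-2-yl member by -0.3 kcal/mol; with its sign, as the 1,3-dioxolan-2-yl member's barrier less the ethoxy member's, the gap reads -1.7 kcal/mol and then -2.0 kcal/mol: a move of 0.3 kcal/mol. Across 65 counted pairs of 69 reactions in this class, the same change of medium moves a barrier by 0.5 kcal/mol in the median and a pair's gap by 0.3 kcal/mol, sizes without sign; eight of ten gaps move by 0.7 kcal/mol or less; 24 of the pairs have a gap that is called in the gas phase: in the conductor-like model of acetonitrile the order is kept in 19 of these, turned round in none and too close to call in 5; this pair is one of those counted. For a further pair of this class, what the gap is in the gas phase serves as the estimate in the conductor-like model of acetonitrile, and eight of ten stay within 0.7 kcal/mol of that; against a gap's 0.3 kcal/mol, a barrier's own median move is 0.5 kcal/mol: more, but not twice as much; these numbers leave aside how near the continuum model comes to the truth. Worked on this pair: a move of 0.3 kcal/mol, within the allowance of 0.7 kcal/mol; the pair's order holds: the 1,3-dioxolan-2-yl member has the lower barrier in the gas phase and in the conductor-like model of acetonitrile.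

How often such an estimate holds was counted on some computed cases of the class; for further cases it may hold less often.

With the geometries unchanged, a better level, ωB97M-V/def2-TZVP, gives gas-phase barriers of 38.2 kcal/mol for the ethoxy member and 31.6 kcal/mol for the 1,3-dioxolan-2-yl member.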